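`Br[C:2]([CH:3]=[CH2:8])=[CH2:1].C[C:9](C1CC1)=[S:7]>>C[C@@:9]1(C2CC2)[CH2:1][C:2](Br)=[CH:3][CH2:8][S:7]1`

`Br[C:2]([CH:3]=[CH2:8])=[CH2:1].COC[C:9](C)=[S:7]>>COC[C@:9]1(C)[CH2:1][C:2](Br)=[CH:3][CH2:8][S:7]1`

Each of the two reactions drawn here, read from left to right, is a hetero-Diels-Alder reaction of a diene with a thiocarbonyl compound.

One group is swapped between the two drawings: C9 of the thioketone bears a cyclopropyl ring in the cyclopropyl member and a methoxymethyl chain in the methoxymethyl member. Everything else is shared. The second group on C9 is a methyl in both, and C9 carries a double bond to the sulfur, S7. The partner in both is the same bromine-bearing diene, a four-carbon chain running C1, C2, C3, C8, with its double bonds at C1-C2 and C3-C8 and the bromine on C2.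

Two bonds form: C1-C9 joins one end of the diene to the thiocarbonyl carbon, and C8-S7 joins the other end to sulfur. No bond breaks outright. C9-S7, C1-C2 and C3-C8 each drop to a single bond, and C2-C3 rises to a double bond.

The changed group sits directly on a reacting atom, C9, the carbon that takes the new bond to C1. Each product is a six-membered ring of S7, C9, C1, C2, C3 and C8, and its C9 holds the methyl and the changed group.

The geometries come from the gas phase for both media; the numbers compared are electronic energies at B3LYP-D3(BJ)/def2-SVP; gaps of 1.0 kcal/mol or less are left uncalled; for either member a barrier is the height above the separated molecules. Each member's transition state is the exo one; the endo paths are not compared here.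

In the gas phase, the cyclopropyl member has a barrier of 8.0 kcal/mol and the methoxymethyl member one of 4.1 kcal/mol, a gap of 3.9 kcal/mol with the methoxymethyl member as the lower.

The cyclopropyl member comes to a barrier of 8.7 kcal/mol in a conductor-like polarizable continuum model of toluene, the methoxymethyl member to one of 4.6 kcal/mol; between the two lies a gap of 4.1 kcal/mol, the methoxymethyl member being the lower.

The barriers move by +0.7 kcal/mol for the cyclopropyl member and by +0.5 kcal/mol for the methoxymethyl member between the gas phase and the conductor-like model of toluene; the gap between the two, counted as the methoxymethyl member's barrier less the cyclopropyl member's, changes from -3.9 kcal/mol to -4.1 kcal/mol, by 0.2 kcal/mol.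

Taking the counted pairs of the class together, 80 pairs of 107 reactions, a barrier's move has a median size of 0.4 kcal/mol, a gap's move one of 0.2 kcal/mol, and eight of ten gaps move by no more than 0.4 kcal/mol; 57 of the pairs have a gap that is called in the gas phase: in the conductor-like model of toluene the order is kept in 57 of these, turned round in none and too close to call in none; the class's count takes in this pair too.

If a further pair of this class is in question, the gap in the gas phase stands for the gap in the conductor-like model of toluene, give or take 0.4 kcal/mol in eight cases of ten; against a gap's 0.2 kcal/mol, a barrier's own median move is 0.4 kcal/mol: twice as much or more; these numbers leave aside how near the continuum model comes to the truth.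

For this pair the gap's move is 0.2 kcal/mol: within the 0.4 kcal/mol that covers eight cases of ten; and the order stands: the lower barrier is the methoxymethyl member's in the gas phase and in the conductor-like model of toluene.

How often such an estimate holds was counted on some computed cases of the class; for further cases it may hold less often.

On the same geometries the more reliable ωB97M-V/def2-TZVP gives gas-phase barriers of 14.8 kcal/mol for the cyclopropyl member and 11.4 kcal/mol for the methoxymethyl member.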